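Note to self, start with what hangs on the reacting atoms, as drawn: `CC(=O)OC[C:6](=[C:9]=[O:5])[C:2](C)=[O:3].CO[C:7]#[CH:1]>>CO[c:7]1[o:3][c:2](C)[c:6](COC(C)=O)[c:9](=[O:5])[cH:1]1`.

As drawn, from left to right, this step is a [4+2] cycloaddition of an alpha-oxoketene with an alkyne to a 4H-pyran-4-one.

In `CC(=O)OC[C:6](=[C:9]=[O:5])[C:2](C)=[O:3]` the ketene unit runs over C6, C9 and O5. C9 is its middle carbon and carries only C6 and O5, with no hydrogen and no other group. C6 bears two groups beyond C9: the acetoxymethyl group, attached through its methylene carbon, and the acetyl group, whose carbonyl carbon is C2. C2 carries a methyl group and the doubly bonded O3, and O3 is bonded to nothing else. The ester inside the acetoxymethyl group takes no part: none of its bonds changes.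

In `[CH:1]#[C:7]OC` the triple bond joins C7 and C1. C7 bears a methoxy group through its oxygen, and C1 bears one hydrogen, making this a terminal alkyne.

Two bonds form: O3-C7 and C9-C1. One partner gives the four-atom chain O3, C2, C6, C9, and the other gives the pair C7, C1. The chain ends meet the pair, O3 at the methoxy-bearing carbon and C9 at the hydrogen-bearing carbon.

Inside the chain, O3-C2 drops to a single bond and C2-C6 rises to a double bond. C6-C9 drops to a single bond. The triple bond C7-C1 drops to a double bond.

The new ring in `CO[c:7]1[cH:1][c:9](=[O:5])[c:6](COC(C)=O)[c:2](C)[o:3]1` has six members, with O3 as its oxygen between C2 and C7, and C9 as its ketone carbon bearing O5.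

Both barriers count from the separated molecules, at B3LYP-D3(BJ)/def2-SVP in the gas phase, with geometries and harmonic frequencies of that level; in this class two molecules meet at the saddle point.

Vibrations keep half a quantum each even at absolute zero: the zero-point energy; its change on the way to the saddle point goes into the barrier.

A correction of +0.8 kcal/mol leads from 5.3 kcal/mol in electronic energy to 6.1 kcal/mol with zero-point energy.

In the 239 reactions counted for this class the median correction is +1.0 kcal/mol, four in five from +0.7 kcal/mol to +1.3 kcal/mol.

A margin of 0.3 kcal/mol around the electronic barrier plus 1.0 kcal/mol took in at least four in five of these reactions: keep it for a further reaction.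

This reaction's own sum, 6.3 kcal/mol, misses the computed 6.1 kcal/mol by 0.2 kcal/mol: inside the margin.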